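How does `Cc1cccc([C:7]#[N+:1][S-:4])c1.CO[C:5]#[CH:3]>>CO[c:5]1[c:7](-c2cccc(C)c2)[n:1][s:4][cH:3]1` get from its two reactants to the ring, and how high is the barrier on the way?

Two bonds have to be made, C7-C5 and S4-C3, and no bond has to be broken outright. Let us read the structures from there. The reactant on the left is a chain of three atoms, C7, N1 and S4. C7 carries a phenyl ring with a methyl group in the meta position, C7-N1 is drawn as a triple bond, N1 bears a formal plus charge and S4 a formal minus charge. S4 is the end of the chain, with nothing else attached to it. The other reactant is `[CH:3]#[C:5]OC`, a terminal alkyne: C5 carries the methoxy group through its oxygen, C3 carries the one hydrogen, and C5-C3 is drawn as a triple bond.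

Now join the ends. The chain has two ends, C7 and S4, and the alkyne offers two carbons, C5 and C3. The product `CO[c:5]1[cH:3][s:4][n:1][c:7]1-c1cccc(C)c1` tells which goes with which: C7 meets the methoxy-bearing C5, and S4 meets the hydrogen-bearing C3. Count the ring as drawn in the product: C5, C7, N1, S4, C3, five atoms, with N1 and S4 bonded to each other as they were in the reactant. No hydrogen moves and no atom leaves: every atom of both reactants is in the product. The methoxy group stays on C5 and the aryl ring stays on C7, so these two groups stand on neighbouring ring carbons, and C3 keeps its hydrogen beside sulfur. The formal plus and minus on N1 and S4 are gone from the drawing of the product. In the calculation both new bonds belong to the same step, with one saddle point between the complex and the product.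

Each number in a solvent rests on single points at the gas-phase geometries, in electronic energy at B3LYP-D3(BJ)/def2-SVP, and is set against the gas phase; the barrier is counted from the complex of the two partners; up to 0.5 kcal/mol counts as about the same. For this saddle point the calculation gives a barrier of 17.2 kcal/mol in the gas phase. Acetonitrile raises the barrier by 1.2 kcal/mol in the conductor-like model and raises it by 1.1 kcal/mol in SMD. Toluene raises the barrier by 0.5 kcal/mol in the conductor-like model and raises it by 0.6 kcal/mol in SMD: the first counts as about the same as in the gas phase. Of the two solvents in the conductor-like model, acetonitrile gives the higher barrier, by 0.7 kcal/mol. Charges are IAO charges. The labelled atoms are C7, N1 and S4 of the aryl reactant and C5 and C3 of the alkyne as drawn; at them C7-C5 and S4-C3 form, while C7-N1 and C5-C3, triple as drawn in the reactants, become ring bonds of the product. At the transition state the labelled atoms bear about as much charge, signs aside, as at the reactant end of the path. Take 100 steps computed alike whose labelled atoms bear about as much charge, signs aside, at the transition state: acetonitrile in the conductor-like model lowers the barrier in 48 of them, leaves it about the same in 35 and raises it in 17; this step is among the 17 with the higher barrier; in SMD acetonitrile raises this step's barrier.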